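The forecaster could see the drawn structures, the list of bonds that change, and what was being asked. It could see nothing of the energies or the geometry. The starting material is `NNN(O)CC=O`, with labels `N[NH:4][N:6](O)[CH2:2][CH:9]=O`. A chain of three nitrogens ends in N6, which bears a hydroxyl group and a methylene carbon, C2. That carbon in turn bears the aldehyde carbon C9. The products are `[CH2:2]=[N:6]O` and `N[NH:4][CH:9]=O`. To get there, N4-C9 forms, C2-C9 breaks and N6-N4 breaks, and the formyl group ends up on N4. The four atoms N4, N6, C2 and C9 lie next to each other in the chain, so the reacting atoms close a ring of four at the transition state.

The forecaster reasoned that the nitrogen-nitrogen bond should be weak, given the hydroxyl group on one nitrogen and a further nitrogen next to the other. It thought that the aldehyde carbon would readily take up the lone pair of N4. It also expected the reaction to release a good deal of energy. Against this, the forecaster argued that a four-membered ring would force acute angles and poor overlap at the carbon-carbon bond that has to go. The forecaster concluded that the barrier would be set by the tight ring but moderated by the weak bond and the energy released. For the geometry it expected the carbon-carbon bond to be clearly stretched, and it expected the new nitrogen-carbon bond to be slightly shorter than that. The forecaster judged bond making and bond breaking to be roughly synchronous, so it expected a central transition state.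

Now to the optimised saddle point, taking the bond to the formyl carbon as the starting question. The new bond shows an N4-C9 distance of 1.56 Å at the transition state, against an N4-C9 distance of 1.35 Å at the product end of the path. The blind forecast of 1.95 Å for N4-C9 at the transition state was 0.39 Å too long. The bond that lets the formyl group go started with a C2-C9 distance of 1.52 Å at the reactant end of the path, and the saddle point has a C2-C9 distance of 1.72 Å at the transition state. On this length, the forecast of 2.05 Å for C2-C9 was 0.33 Å too long. The third bond of the ring goes from an N6-N4 distance of 1.40 Å at the reactant end of the path to an N6-N4 distance of 2.12 Å at the transition state.

How far has each bond come? A word on definitions is needed here: the charges are IAO charges and the bond orders are of Wiberg's kind, in the IAO basis, at B3LYP-D3(BJ)/def2-SVP. By that count, N4-C9 has covered 62% of the way to its product bond order at the transition state, and N6-N4 has covered 65% of the way to its product bond order. For the carbon-carbon bond, C2-C9 has covered 30% of the way to its product bond order. The step is thus less synchronous than the forecaster expected, with C2-C9 lagging behind the other two bonds. Over the whole ring, the three forming and breaking bonds have made 52% of their change in bond order on average. As to where the saddle point lies on the path, the blind forecast that the transition state would be central holds: the transition state is central.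

That leaves the height of the climb. The convention is this: barriers are counted from the minimum at the reactant end of the path; unless something else is named they are given in electronic energy, in the gas phase, at ωB97M-V/def2-TZVP//B3LYP-D3(BJ)/def2-SVP. The geometry level itself yields a 47.6 kcal/mol barrier in electronic energy above the minimum at the reactant end of the path at B3LYP-D3(BJ)/def2-SVP in the gas phase. A second functional on the same structures returns a 58.2 kcal/mol barrier in electronic energy above the minimum at the reactant end of the path at M06-2X/def2-TZVP//B3LYP-D3(BJ)/def2-SVP in the gas phase. The reference value in the calculation is a 56.9 kcal/mol barrier in electronic energy above the minimum at the reactant end of the path at ωB97M-V/def2-TZVP//B3LYP-D3(BJ)/def2-SVP in the gas phase. The blind forecast of 38.0 kcal/mol for the barrier in electronic energy above the minimum at the reactant end of the path at ωB97M-V/def2-TZVP//B3LYP-D3(BJ)/def2-SVP in the gas phase was 18.9 kcal/mol too low.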